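Question: how does the open chain `C=[C:6]=[CH:5][N:1]=[CH2:3]` close to the ring `C=[C:6]1[CH:5]=[N:1][CH2:3]1`, where on the path does the transition state lie, and how high is the climb?

Read the structures as drawn. C6 is the middle carbon of a cumulated unit: it carries a double bond to an unlabelled terminal methylene carbon on one side and a double bond to C5 on the other. C5 bears one hydrogen and is singly bonded to N1. N1 is doubly bonded to C3, a terminal methylene end. In the product the outer methylene group still hangs on C6 by its double bond, now outside a ring of four atoms made of C6, C5, N1 and C3. The list of changes is short. C3-C6 forms. C5-C6 drops to a single bond, C5-N1 rises to a double bond, and C3-N1 drops to a single bond. At the transition state the reacting atoms form a ring of four atoms.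

From the structures alone, the forecaster reasoned that a lone new bond with no bond broken should mean a single pericyclic event through a single transition state. It reasoned that closing a small ring from a conjugated chain would be costly, since the chain ends would have to twist out of conjugation. The forecaster thought that the cumulated end would need less twisting at C6, and that the nitrogen would polarize the chain and so help the closure. Both features should bring the barrier under that of an all-carbon diene closure. The forecaster judged that the small ring would make the reaction roughly thermoneutral or somewhat unfavourable, and it reasoned that this should put the transition state toward the middle of the path.

Now along the path. Two conventions come in here: unless something else is named, an energy here is an electronic energy at B3LYP-D3(BJ)/def2-SVP in the gas phase, and a barrier is counted from the minimum at the reactant end of the path, and the bond orders are of Wiberg's kind, in the IAO basis. The thing to watch is the gap between the two chain ends. Near the reactant end, 3% into the stretch of the path in which the bonds change, the electronic energy at B3LYP-D3(BJ)/def2-SVP in the gas phase stands at 13.7 kcal/mol above the minimum at the reactant end of the path; C3-C6 is 2.45 Å long (bond order 0.14). Where does the top of the profile stand? In the calculation, the transition state lies at 49% of the stretch of the path in which the bonds change. On that position, the blind forecast that the transition state would be central holds: judged by how far the bond changes have come, the transition state is central. The saddle point stands for a 32.5 kcal/mol barrier in electronic energy above the minimum at the reactant end of the path at B3LYP-D3(BJ)/def2-SVP in the gas phase. A single-point energy on the same geometries yields a 32.3 kcal/mol barrier in electronic energy above the minimum at the reactant end of the path at ωB97M-V/def2-TZVP//B3LYP-D3(BJ)/def2-SVP in the gas phase. As for the height, the blind forecast of 34.0 kcal/mol for the barrier in electronic energy above the minimum at the reactant end of the path at B3LYP-D3(BJ)/def2-SVP in the gas phase came out 1.5 kcal/mol too high, which counts as a hit. Look next at the same pair of atoms close to the product end, where 94% into the stretch of the path in which the bonds change, the electronic energy at B3LYP-D3(BJ)/def2-SVP in the gas phase stands at 8.8 kcal/mol above the minimum at the reactant end of the path; C3-C6 is 1.75 Å long (bond order 0.92). The blind forecast that the path would run in one stage holds: the path has a single stage.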